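What sits on the atoms that react? In the cyano member, `N#C[C:1]1=[CH:6][CH:9]=[CH:2]C1.N#C[CH:8]=[CH2:7]>>N#C[C@:1]12C[C@H:2]([CH:9]=[CH:6]1)[CH2:7][C@H:8]2C#N`, C1 of the five-membered ring carries a cyano group, and C8 of the dienophile `[CH2:7]=[CH:8]C#N` carries a cyano group of its own. C2 at the other end of the diene bears one hydrogen, and C7, the methylene end of the dienophile, bears two. C1 and C2 are also joined through the ring's methylene carbon, which has no label.

What do all five members share? Two bonds form, C1-C8 and C2-C7, and the reacting atoms make a ring of six atoms at the transition state. C1-C6, C9-C2 and C8-C7 drop to single bonds, and C6-C9 rises to a double bond.

What differs? One group, and it stands directly on the reacting atom C1. The dienes are `N#C[C:1]1=[CH:6][CH:9]=[CH:2]C1` with the cyano group, `CO[C:1]1=[CH:6][CH:9]=[CH:2]C1` with the methoxy group, `CC[C:1]1=[CH:6][CH:9]=[CH:2]C1` with the ethyl group, `Cl[C:1]1=[CH:6][CH:9]=[CH:2]C1` with the chloro group and `C[C:1]1=[CH:6][CH:9]=[CH:2]C1` with the methyl group. The cyano, ethyl and methyl groups join C1 through carbon. The methoxy group joins it through oxygen, and the chloro group through chlorine.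

What could one guess from these drawings alone? The forecaster reasoned that the dienophile was electron-poor and that the barrier should fall as the diene became more electron-rich. It reasoned that the methoxy group was the strongest donor and that this member would have the lowest barrier. The methyl and ethyl members should come next as weak donors. The forecaster expected that ethyl would stand just above methyl because it would bring no extra donation. The forecaster judged that the chloro group would withdraw on balance and that this member would come fourth. The forecaster expected that the cyano member would have the highest barrier because that group would withdraw strongly and be mismatched with the dienophile.

What has to be known now is the height of each barrier. One thing has to be fixed first: energies are given in electronic energy at ωB97M-V/def2-TZVP//B3LYP-D3(BJ)/def2-SVP in the gas phase, unless something else is named, and a barrier is counted from the separated molecules. The members are compared by their exo transition states, and the endo ones are left out.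

Now the sequence. The blind forecast that the barriers would rise in the order the methoxy member, the methyl member, the ethyl member, the chloro member and the cyano member holds as far as the calculation tells them apart: in rising order of the barrier in electronic energy above the separated molecules at ωB97M-V/def2-TZVP//B3LYP-D3(BJ)/def2-SVP in the gas phase: the methyl member, 12.4 kcal/mol, and the ethyl member, 12.5 kcal/mol, and the methoxy member, 12.8 kcal/mol, about the same; the chloro member, 15.1 kcal/mol; the cyano member, 17.6 kcal/mol.

How wide is the spread? The calculation gives a range of 5.2 kcal/mol between the lowest and the highest value of the barrier in electronic energy above the separated molecules at ωB97M-V/def2-TZVP//B3LYP-D3(BJ)/def2-SVP in the gas phase in the series.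

A barrier alone leaves open what moves with it, and each candidate has to be asked about in turn. Does the reaction energy run alongside the barrier? In rising order of the reaction energy in electronic energy between the separate, relaxed molecules of the two sides at ωB97M-V/def2-TZVP//B3LYP-D3(BJ)/def2-SVP in the gas phase: the ethyl member, -32.2 kcal/mol, and the methyl member, -32.0 kcal/mol, and the chloro member, -31.3 kcal/mol, about the same; the methoxy member, -28.1 kcal/mol; the cyano member, -26.3 kcal/mol.

One more convention comes in here: the charges are IAO charges and the bond orders are of Wiberg's kind, in the IAO basis, at B3LYP-D3(BJ)/def2-SVP.

How far have the new bonds come at the saddle point? The transition state is early in all five members. In numbers, on average the two forming bonds stand at 36% of their change in bond order at the transition state of the methoxy member, and on average the two forming bonds stand at 39% of their change in bond order at the transition state of the cyano member.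

Are the two new bonds equally far along? In rising order of the synchronicity at the transition state: the methoxy member, 0.57; the methyl member, 0.68, and the ethyl member, 0.69, and the chloro member, 0.73, and the cyano member, 0.73, about the same. Which of them stands further along in the two members just named? At the transition state of the methoxy member, C1-C8 is less advanced than C2-C7, and C2-C7 is further along than C1-C8 at the transition state of the cyano member.

What of the charge on C1, the atom that bears the varied group? In rising order of the charge on C1 at the transition state: the cyano member, -0.02 e; the chloro member, 0.01 e; the ethyl member, 0.07 e, and the methyl member, 0.07 e, about the same; the methoxy member, 0.25 e.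

Does this charge go along with the barrier across all five?

Among the five members, in every pair that differs in both, the lower barrier in electronic energy above the separated molecules at ωB97M-V/def2-TZVP//B3LYP-D3(BJ)/def2-SVP in the gas phase goes with the more positive charge on C1 at the transition state.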